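Start with the azide, `Cc1ccc([N:1]=[N+:3]=[N-:8])cc1`, and see what sits on its atoms. N1 is bonded directly to a benzene ring, and that ring carries a methyl group opposite N1. N3 stands in the middle of the nitrogen chain, and N8 stands at its free end with no group on it. Now turn to the alkene, `N#C/[CH:9]=[CH:4]\C#N`. You can see that C9 and C4 are joined by the double bond, and each of them bears one hydrogen and one cyano group. As drawn, the two cyano groups lie on the same side of that double bond.

Here is the whole reaction as drawn: `Cc1ccc([N:1]=[N+:3]=[N-:8])cc1.N#C/[CH:9]=[CH:4]\C#N>>Cc1ccc([N:1]2[N:3]=[N:8][C@H:4](C#N)[C@@H:9]2C#N)cc1`. On the right you find a five-membered ring. Read the labels off it and you see two bonds that form, N1-C9 and N8-C4. N1-N3 drops to a single bond, and C9-C4 drops to a single bond. N1 keeps its benzene ring, and C4 and C9 keep their cyano groups. As drawn, from left to right, this step is a 1,3-dipolar cycloaddition of an azide to an alkene.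

So you hold both ends of the step. What lies between them is for the calculation to tell you, so let us follow the reaction along its path. Unless something else is named, an energy here is an electronic energy at B3LYP-D3(BJ)/def2-SVP in the gas phase and a barrier is counted from the complex of the two partners, and bond orders are Wiberg bond orders in the IAO basis.

Keep your eye on N1-C9 and N8-C4. Once 25% of the stretch of the path in which the bonds change lies behind, the electronic energy at B3LYP-D3(BJ)/def2-SVP in the gas phase has come to 16.0 kcal/mol above the complex of the two partners; N1-C9 measures 2.32 Å (bond order 0.14), N8-C4 measures 2.35 Å (0.14).

Where does the transition state lie? The transition state is reached at 53% of the stretch of the path in which the bonds change.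

What do N1-C9 and N8-C4 measure there? Once 53% of the stretch of the path in which the bonds change lies behind, the electronic energy at B3LYP-D3(BJ)/def2-SVP in the gas phase has come to 22.1 kcal/mol above the complex of the two partners; N1-C9 measures 2.06 Å (bond order 0.39), N8-C4 measures 2.03 Å (0.44).

How high does it stand? In the calculation, the climb to it comes out as a 22.1 kcal/mol barrier above the complex of the two partners, in electronic energy at B3LYP-D3(BJ)/def2-SVP in the gas phase. Beside it stands a 24.5 kcal/mol barrier above the complex of the two partners, in electronic energy at ωB97M-V/def2-TZVP//B3LYP-D3(BJ)/def2-SVP in the gas phase.

How far have the bond changes come there? Judged by how far the bond changes have come at the transition state, 43% on average (under 40% early, over 60% late), the transition state is central; the per cent of the stretch says where it lies on the way, which is another measure. The path runs in one stage.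

Now take N1-C9 and N8-C4 once more. Once 99% of the stretch of the path in which the bonds change lies behind, the electronic energy at B3LYP-D3(BJ)/def2-SVP in the gas phase has come to 0.6 kcal/mol above the complex of the two partners; N1-C9 measures 1.56 Å (bond order 0.88), N8-C4 measures 1.55 Å (0.92). The point at 99% of that stretch is not the path's end: its energy stands 7.0 kcal/mol above the minimum at the product end of the path. For the whole step, the calculation gives a reaction energy of -6.4 kcal/mol between the minima at the two ends of the path, in electronic energy at B3LYP-D3(BJ)/def2-SVP in the gas phase.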